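A: On seeing `C[N:8]1[C:1](=[O:7])[C:4](=O)[C:6](Cl)=[C:5]1C1CC1>>C/[N:8]=[C:5](\C1CC1)[C:6](Cl)=[C:4]=O.[C-:1]#[O+:7]`, the forecaster pictured C1 leaving the ring with O7 as a single fragment.

B: What class of step is that, as drawn?

A: As drawn, from left to right, this step is a loss of carbon monoxide from a pyrrole-2,3-dione to an imidoylketene.

B: Walk me round the ring.

A: The reactant is a five-membered ring. It runs through N8, C1, C4, C6 and C5. N8 carries a methyl group, C6 a chlorine and C5 a cyclopropyl group. C1 and C4 are both carbonyl carbons, and they are bonded to each other.

B: Which bonds have to change?

A: N8-C1 and C1-C4 break, and C1 leaves with O7 as carbon monoxide. N8-C5 rises to a double bond, C4-C6 rises to a double bond, C1-O7 rises to a triple bond, and C6-C5 drops to a single bond. What stays behind is an open chain, with an imine at N8 and a ketene at C4.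

B: How did the forecaster get from there to a barrier?

A: The forecaster reasoned that pulling a strongly bound diatomic out of a delocalised planar ring would be costly in electronic energy. It also expected the product pair to lie above the reactant. The forecaster guessed a figure for the barrier from that cost.

B: Did that give it a place for the transition state?

A: The forecaster concluded that the transition state would be late, lying toward the products.

B: And the two breaking bonds?

A: The forecaster reasoned that a bond between two carbonyl carbons would be weak. It expected ketene character at C4 to grow as C1-C4 lengthened, and it judged that this bond would be very long at the transition state.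

B: What about N8-C1, beside the nitrogen lone pair?

A: The forecaster argued that the amide link with that lone pair would keep N8-C1 comparatively short until the very end. It expected this bond to be clearly stretched at the transition state and still unbroken.

B: Then to the calculation. What do its energies refer to?

A: Unless something else is named, an energy here is an electronic energy at PBE0-D3(BJ)/def2-TZVP on geometries from B3LYP-D3(BJ)/def2-SVP in the gas phase and a barrier is counted from the reactant at its lowest located minimum.

B: How do the two sides compare?

A: The calculation arrives at a 50.5 kcal/mol reaction energy at PBE0-D3(BJ)/def2-TZVP//B3LYP-D3(BJ)/def2-SVP in the gas phase, in electronic energy, between the separate, relaxed molecules of the two sides.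

B: And the climb to the saddle point?

A: The reactant faces a barrier of 57.0 kcal/mol at PBE0-D3(BJ)/def2-TZVP//B3LYP-D3(BJ)/def2-SVP in the gas phase, in electronic energy, above the reactant at its lowest located minimum. The blind forecast of 38.0 kcal/mol for the barrier in electronic energy above the reactant at its lowest located minimum at PBE0-D3(BJ)/def2-TZVP//B3LYP-D3(BJ)/def2-SVP in the gas phase proved 19.0 kcal/mol too low.

B: What form does the path take?

A: The path runs in one stage.

B: Now the geometry, starting at the nitrogen.

A: The computed ring starts with N8-C1 at 1.39 Å at the reactant end of the path and opens to N8-C1 at 2.15 Å at the transition state. The forecast of 1.75 Å for N8-C1 proved 0.40 Å too short.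

B: And the bond between the carbonyl carbons?

A: This stretch runs from C1-C4 at 1.57 Å at the reactant end of the path to C1-C4 at 2.37 Å at the transition state. The forecast of 2.25 Å for C1-C4 proved 0.12 Å too short, which counts as a hit.

B: What do the bonding figures say at that point?

A: By bond order is meant the Wiberg bond order in the IAO basis, by charge the IAO charge, at B3LYP-D3(BJ)/def2-SVP. The saddle point shows N8-C1 with a bond order of 0.28 at the transition state and C1-C4 with a bond order of 0.18.

B: And the bonds around them?

A: The imine link shows N8-C5 with a bond order of 1.71, and the leaving unit has C1-O7 with a bond order of 2.35. Around C6 stand C4-C6 with a bond order of 1.50 and C6-C5 with a bond order of 1.11.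

B: Where does the charge move?

A: The expelled carbon goes from C1 with a charge of 0.38 e at the reactant end of the path to C1 with a charge of 0.16 e at the transition state. The ketene carbon goes from C4 with a charge of 0.30 e at the reactant end of the path to C4 with a charge of 0.44 e at the transition state. The ring nitrogen goes from N8 with a charge of -0.16 e at the reactant end of the path to N8 with a charge of -0.24 e at the transition state.

B: How far have the breaking bonds come?

A: N8-C1 has covered 77% of the way to its product bond order, and C1-C4 has covered 79% of the way to its product bond order. The two breaking bonds have made 78% of their change in bond order on average.

B: And the look of the transition state?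

A: The blind forecast that the transition state would be late holds: this is a late transition state. On the same geometries the more reliable ωB97M-V/def2-TZVP gives this step a barrier of 49.7 kcal/mol. For steps of this kind ωB97M-V/def2-TZVP puts the reaction energy about 11 kcal/mol lower than PBE0-D3(BJ)/def2-TZVP does, which would make it about +40 kcal/mol for this step.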